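In `N#C[C:1]1=[CH:8][CH:10]=[CH:7][CH2:3][S:5](=O)(=O)[CH2:4]1>>N#C[C:1](/[CH:8]=[CH:10]\[CH:7]=[CH2:3])=[CH2:4].O=[S:5]=O` the bonds that have to break are C3-S5 and C4-S5, and no bond forms between atoms that are apart on the left. As drawn, from left to right, this step is a cheletropic loss of sulfur dioxide from a 2,7-dihydrothiepine 1,1-dioxide to a hexa-1,3,5-triene whose middle double bond is cis along the chain.

What is the molecule on the left? `N#C[C:1]1=[CH:8][CH:10]=[CH:7][CH2:3][S:5](=O)(=O)[CH2:4]1` is a seven-membered ring of six carbons and one sulfur. S5 is the sulfone sulfur of that ring, bonded to the methylene carbons C3 and C4. The ring's double bonds are C8-C1 and C7-C10, and the single bond C10-C8 joins them.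

What stands on the right? There are two molecules. `[CH2:3]=[CH:7]/[CH:10]=[CH:8]\[C:1](=[CH2:4])C#N` is an open chain of the six ring carbons, in the sequence C4, C1, C8, C10, C7, C3, with C4 and C3 as its methylene ends. `O=[S:5]=O` is sulfur dioxide, built around S5.

What becomes of the carbon frame? C1-C4 rises to a double bond. C10-C8 rises to a double bond, and C3-C7 rises to a double bond. C8-C1 drops to a single bond, and C7-C10 drops to a single bond.

What sits at the reacting atoms? The cyano group stands on C1, and it is the one group on the ring's carbons. C4 is the sulfur-bound carbon beside C1, and C3 is the sulfur-bound carbon at the other end of the carbon chain.

The two reaction energies told here are taken between the separate, relaxed molecules of the two sides, as the product side's energy less the reactant side's; in this class one molecule becomes two; the geometries, the harmonic frequencies and the energies all come from one level, B3LYP-D3(BJ)/def2-SVP in the gas phase; each species counts as an ideal gas at 1 atm, 298.15 K. A correction of -17.7 kcal/mol leads from this step's reaction energy of 11.7 kcal/mol in electronic energy to -6.0 kcal/mol in free energy. The entropy term alone comes to -15.0 kcal/mol: two molecules move and turn freely where one did, and what was vibration is now free motion; the remaining -2.7 kcal/mol of the correction comes from zero-point energy and thermal enthalpy.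

Whatever the class, over 8,144 computed steps in which one molecule becomes two, the largest with 24 non-hydrogen atoms, the corrections have their median at -15.1 kcal/mol; -17.1 kcal/mol to -13.3 kcal/mol holds four in five; where no class is known, take 15.1 kcal/mol off the electronic reaction energy and keep a margin of 2.0 kcal/mol. The margin is too narrow for some kinds of splitting, though, which take off about 18 kcal/mol. In this class by itself 137 steps are counted: a median correction of -18.0 kcal/mol, with four in five from -18.7 kcal/mol to -17.6 kcal/mol; this step's own correction lies inside that range. On a further step of the class the estimate of the reaction energy in free energy is its electronic reaction energy less 18.0 kcal/mol, give or take 0.7 kcal/mol (how far that range reaches from its median); both margins are on the correction between the two kinds of energy, neither on the level's own error.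

For this step the coarser estimate is -3.4 kcal/mol, the computed value -6.0 kcal/mol: 2.6 kcal/mol away, outside the coarser rule's margin of 2.0 kcal/mol. With the class known, 11.7 kcal/mol less 18.0 kcal/mol comes to -6.3 kcal/mol, which leaves 0.3 kcal/mol to the computed -6.0 kcal/mol, inside the class's margin of 0.7 kcal/mol; on this step the class's rule is the closer of the two. On the same geometries the more reliable ωB97M-V/def2-TZVP gives this step an electronic reaction energy of +19.5 kcal/mol.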